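`CO[C:3]([CH:4]=[CH2:8])=[CH2:5].O=C1C=CC(=O)[CH:9]=[C:7]1Br`

Both dienes carry one group on C3, and that group is the whole difference between them: a methoxy group in `[CH2:8]=[CH:4][C:3](=[CH2:5])OC`, a fluorine atom in `[CH2:8]=[CH:4][C:3](=[CH2:5])F`. The partner in both reactions is `O=C1C=CC(=O)[C:7](Br)=[CH:9]1`, with bromine on C7 and hydrogen on C9. Two bonds form, C8-C7 and C5-C9, and close a new six-membered ring. C3 itself gains no new bond. It stands directly beside C5, one end of the diene, and two bonds away from C8, the other end. The bromine-bearing C7 is the partner of the end remote from the group, and C9 is the partner of the end beside it. In the same step C3-C5, C8-C4 and C7-C9 drop to single bonds, and C4-C3 rises to a double bond, with the group on C3 of the product.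

Three questions are open. What does exchanging the group on C3 do to the barrier? Does C5-C9, the new bond beside the group, respond in the same way as C8-C7 at the remote end? How evenly do the two new bonds grow, and where does the step end? The level is ωB97M-V/def2-TZVP//B3LYP-D3(BJ)/def2-SVP in the gas phase and the energies are given in electronic energy, unless something else is named; a barrier is counted from the separated molecules. For the barrier, from the methoxy member to the fluoro member the barrier in electronic energy above the separated molecules at ωB97M-V/def2-TZVP//B3LYP-D3(BJ)/def2-SVP in the gas phase goes up by 1.7 kcal/mol, from 16.7 kcal/mol to 18.4 kcal/mol.

Now the transition states, where the reacting atoms form a ring of six atoms, exo in both members. Bond orders are Wiberg bond orders in the IAO basis, at B3LYP-D3(BJ)/def2-SVP. The bond to take up at the outset is C5-C9, with C5 standing beside the changed group. How far has it come? The share of its change in bond order that C5-C9 has made at the transition state of the fluoro member, 44%, is smaller than that at the transition state of the methoxy member, 50%. Then comes C8-C7, which joins the other end of the diene to the bromine-bearing carbon: the share of its change in bond order that C8-C7 has made at the transition state of the fluoro member, 29%, is larger than that at the transition state of the methoxy member, 19%. Within each member the two new bonds can be set against each other. At the transition state of the methoxy member, C5-C9 is further along than C8-C7, and C5-C9 is further along than C8-C7 at the transition state of the fluoro member. What of the mean of the two bonds? The mean share of their change in bond order that the two forming bonds have made at the transition state of the methoxy member, 35%, and that at the transition state of the fluoro member, 37%, are about the same, and the transition state is early in both members. How evenly do the bonds change in each member? The synchronicity at the transition state of the methoxy member, 0.56, is smaller than that at the transition state of the fluoro member, 0.79. Where does the step end? For the two ring-closed products, the reaction energy in electronic energy between the separate, relaxed molecules of the two sides at ωB97M-V/def2-TZVP//B3LYP-D3(BJ)/def2-SVP in the gas phase for the methoxy member, -46.9 kcal/mol, is lower than that for the fluoro member, -45.8 kcal/mol. The two barriers can also be read at the geometry's own level: the barrier in electronic energy above the separated molecules at B3LYP-D3(BJ)/def2-SVP in the gas phase for the methoxy member, 9.4 kcal/mol, is lower than that for the fluoro member, 12.3 kcal/mol.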